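`N#CC[C:7]#[N+:6][S-:4].C[C:3](c1cccnc1)=[CH2:5]>>C[C@:3]1(c2cccnc2)[S:4][N:6]=[C:7](CC#N)[CH2:5]1`

`[CH:7]#[N+:6][S-:4].C[C:3](c1cccnc1)=[CH2:5]>>C[C@:3]1(c2cccnc2)[S:4][N:6]=[CH:7][CH2:5]1`

The two reactions shown share their class: either one, taken from left to right as drawn, is a 1,3-dipolar cycloaddition of a nitrile sulfide to an alkene.

Same in the cyanomethyl member and the hydrogen member: the alkene on the left-hand side, with its methylene end C5 double-bonded to C3, and C3 carrying a methyl group and a pyridine ring. Also the same is the nitrile sulfide's chain of three atoms, C7 triple-bonded to N6 and N6 singly bonded to S4, drawn with a plus charge on N6 and a minus charge on S4.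

Each right-hand side is one neutral molecule holding a five-membered ring. The ring runs C3, S4, N6, C7, C5 and back to C3. New on the right in both members are C7-C5 and S4-C3, each joining an atom of the nitrile sulfide to an atom of the alkene. C5-C3 drops to a single bond. C7-N6 is drawn triple on the left and double on the right. The two formal charges are gone from the drawing. Every pair of atoms bonded on the left is still bonded on the right.

The one change between the members is the group on C7. In the cyanomethyl member that group is joined to C7 through its methylene carbon, with the cyano group at its outer end. In the hydrogen member C7 carries a hydrogen atom. On both sides of each reaction the group is bonded directly to C7, an atom whose bonds change.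

Lower means further towards the negative; at 1.0 kcal/mol or less apart, two reaction energies are too close to call; the same structures, those optimised at B3LYP-D3(BJ)/def2-SVP, are used at both levels; the four reaction energies are electronic energies, computed for the gas phase; right-hand side less left-hand side, taken between the separate, relaxed molecules of the two sides: that is either member's reaction energy.

At M06-2X/def2-TZVP the reaction energy of the cyanomethyl member is -49.4 kcal/mol and that of the hydrogen member -45.2 kcal/mol: the cyanomethyl member is lower in reaction energy by 4.2 kcal/mol.

Taken at ωB97M-V/def2-TZVP, the reaction energy is -55.8 kcal/mol in the cyanomethyl member's case and -50.7 kcal/mol in the hydrogen member's; the difference comes to 5.1 kcal/mol, and the lower value belongs to the cyanomethyl member.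

On paper, the hydrogen member's reaction forwards and the cyanomethyl member's backwards add up to an exchange, whose energy is the hydrogen member's reaction energy less the cyanomethyl member's.

From M06-2X/def2-TZVP to ωB97M-V/def2-TZVP, -6.4 kcal/mol is the shift of the cyanomethyl member's reaction energy and -5.5 kcal/mol that of the hydrogen member's; the difference was +4.2 kcal/mol and becomes +5.1 kcal/mol: a change of 0.9 kcal/mol.

Within the class (1,131 counted pairs from 621 reactions), signs aside, the median is 6.0 kcal/mol for a reaction energy's shift and 0.4 kcal/mol for a difference's change, and 0.8 kcal/mol bounds the change in eight pairs out of ten; 890 pairs can be ranked at M06-2X/def2-TZVP, and at ωB97M-V/def2-TZVP the ranking is unchanged in 823, reversed in none and lost, as too close, in 67; this pair was itself counted.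

For a pair of the class that was not counted, estimate the difference at ωB97M-V/def2-TZVP by the one at M06-2X/def2-TZVP; eight times out of ten the two lie within 0.8 kcal/mol; of the 890 ranked pairs the ranking survives in 823; one reaction energy alone shifts by 6.0 kcal/mol in the median, at least double the 0.4 kcal/mol of a difference; the accuracy of either level is not what these counts test.

Carried over unchanged, this pair's difference would be off by 0.9 kcal/mol, outside the 0.8 kcal/mol allowed; and the cyanomethyl member keeps the lower reaction energy from M06-2X/def2-TZVP to ωB97M-V/def2-TZVP.

How often such an estimate holds was counted on some computed cases of the class; for further cases it may hold less often.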